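`C/[CH:3]=[CH:9]/[O:2][CH2:5][CH:8]=[CH2:6]`

Student: What does it do to the barrier of this rearrangement if the methyl group on C3 is replaced by a methoxy group?

Start with the structures as drawn. The methyl member is `C/[CH:3]=[CH:9]/[O:2][CH2:5][CH:8]=[CH2:6]` and the methoxy member is `CO/[CH:3]=[CH:9]/[O:2][CH2:5][CH:8]=[CH2:6]`. In both, O2 links the vinyl carbon C9 to the methylene carbon C5, and C5 is joined to C8, which is joined to the terminal carbon C6. The varied group sits directly on C3. That is the atom where C3-C6 forms, while across the chain O2-C5 breaks. The reacting atoms make a ring of six at the transition state, in the boat shape, and the methyl member gives the aldehyde `C=CC[C@@H](C)C=O`.

A forecaster who saw only these structures reasoned that the carbon-oxygen cleavage would run in front of the carbon-carbon closure. It reasoned that C3 would then have some radical-like character. The forecaster argued that an oxygen lone pair on C3 should stabilise this situation and should make C3 readier to bond to C6. A methyl group was thought to do far less of this. The forecaster thought that the methoxy group would also stabilise the starting material somewhat, which should take away part of the advantage. The forecaster expected the methoxy member to have the lower barrier by a moderate margin.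

For all energies that come now, the level is ωB97M-V/def2-TZVP//B3LYP-D3(BJ)/def2-SVP in the gas phase and the energies are given in electronic energy, unless something else is named; a barrier is counted from the reactant at its lowest located minimum. On the question of which member, the blind forecast that the methoxy member would have the lower barrier holds: the barrier in electronic energy above the reactant at its lowest located minimum at ωB97M-V/def2-TZVP//B3LYP-D3(BJ)/def2-SVP in the gas phase for the methyl member, 37.4 kcal/mol, is higher than that for the methoxy member, 34.9 kcal/mol. As to the size of the difference, the blind forecast of 2.5 kcal/mol for the gap by which the methoxy member would lie below the other, both barriers taken in electronic energy above the reactant at its lowest located minimum at ωB97M-V/def2-TZVP//B3LYP-D3(BJ)/def2-SVP in the gas phase, came out exactly right, which counts as a hit. Said from one member to the other, the barrier in electronic energy above the reactant at its lowest located minimum at ωB97M-V/def2-TZVP//B3LYP-D3(BJ)/def2-SVP in the gas phase of the methyl member lies 2.5 kcal/mol above that of the methoxy member.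

Now look at each transition state. For what comes next, by bond order is meant the Wiberg bond order in the IAO basis, by charge the IAO charge, at B3LYP-D3(BJ)/def2-SVP. The group stands on C3. The bond to ask about is C3-C6, and the optimised structures tell that C3-C6 at the transition state of the methoxy member, 2.51 Å, is longer than that bond at the transition state of the methyl member, 2.44 Å. For the breaking bond, O2-C5 at the transition state of the methyl member, 1.99 Å, is shorter than that bond at the transition state of the methoxy member, 2.05 Å. Within each member, at the transition state of the methyl member, C3-C6 is less advanced than O2-C5, and at the transition state of the methoxy member, O2-C5 is further along than C3-C6. On the position along the path, the transition state is central in both members.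

The charges come next, beginning with the substituted atom: the charge on C3 at the transition state of the methyl member, -0.16 e, is more negative than that at the transition state of the methoxy member, 0.03 e. At its bonding partner, the charge on C6 at the transition state of the methyl member, -0.22 e, is more positive than that at the transition state of the methoxy member, -0.25 e. On the ether oxygen, the charge on O2 at the transition state of the methoxy member, -0.43 e, and that at the transition state of the methyl member, -0.42 e, are about the same. Where the step ends, the reaction energy in electronic energy between the separate, relaxed molecules of the two sides at ωB97M-V/def2-TZVP//B3LYP-D3(BJ)/def2-SVP in the gas phase for the methyl member, -17.0 kcal/mol, is higher than that for the methoxy member, -19.6 kcal/mol.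

And the forming bond's length at the transition state, set beside the barrier?

In this pair the lower barrier in electronic energy above the reactant at its lowest located minimum at ωB97M-V/def2-TZVP//B3LYP-D3(BJ)/def2-SVP in the gas phase goes with the longer C3-C6 distance at the transition state.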